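`CC(C)(C)[C:6]1=[C:8](Cl)[CH2:9][S:4](=O)(=O)[CH2:2]1`

The tert-butyl group sits on C6 and the chlorine on C8, and these two carbons share the ring double bond. Next to them stand the methylene carbons C2 and C9, and both are bonded to the sulfur S4, which carries two oxygens. The step as drawn is `CC(C)(C)[C:6]1=[C:8](Cl)[CH2:9][S:4](=O)(=O)[CH2:2]1>>CC(C)(C)[C:6]([C:8](Cl)=[CH2:9])=[CH2:2].O=[S:4]=O`.

As drawn, from left to right, this step is a cheletropic loss of sulfur dioxide from a 3-sulfolene to a diene.

Which bonds change? C2-S4 breaks and C9-S4 breaks, which frees the sulfur with its two oxygens as sulfur dioxide. C8-C6 drops to a single bond. C9-C8 rises to a double bond, and C6-C2 rises to a double bond. The chain left behind is the diene, with the tert-butyl group on C6 and the chlorine on C8.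

What would the structures lead one to expect? One would expect both sulfur bonds to stretch in one concerted event. The forecaster reasoned that the chlorine would do little to the barrier. The forecaster expected the ring opening and the release of a stable small molecule to favour the reaction. It reasoned that the tert-butyl group and the chlorine would press against each other in the diene. It thought that this contact should twist the diene and should weaken its conjugation. These two influences were expected to leave the reaction close to balanced.

How high is the climb? Barriers are counted from the reactant at its lowest located minimum; unless something else is named they are given in electronic energy, in the gas phase, at ωB97M-V/def2-TZVP//B3LYP-D3(BJ)/def2-SVP. For this step the calculation reaches a barrier in electronic energy above the reactant at its lowest located minimum at ωB97M-V/def2-TZVP//B3LYP-D3(BJ)/def2-SVP in the gas phase that comes to 36.9 kcal/mol. The blind forecast of 36.0 kcal/mol for the barrier in electronic energy above the reactant at its lowest located minimum at ωB97M-V/def2-TZVP//B3LYP-D3(BJ)/def2-SVP in the gas phase lies 0.9 kcal/mol under the calculated value and counts as a hit.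

Does the figure depend on where the count begins? The path itself offers a second zero, and there the calculation arrives at a barrier in electronic energy above the minimum at the reactant end of the path at ωB97M-V/def2-TZVP//B3LYP-D3(BJ)/def2-SVP in the gas phase that comes to 36.9 kcal/mol.

What happens when the method changes and the structures stay? On the geometries optimised at B3LYP-D3(BJ)/def2-SVP, the saddle point's and those of the minima on both sides, the barrier in electronic energy above the reactant at its lowest located minimum in the gas phase comes to 21.9 kcal/mol at B3LYP-D3(BJ)/def2-SVP, 36.0 kcal/mol at PBE0-D3(BJ)/def2-TZVP, 37.9 kcal/mol at ωB97X-D/def2-TZVP and 36.9 kcal/mol at ωB97M-V/def2-TZVP. The geometry's own level serves as the reference for two comparisons. Set against B3LYP-D3(BJ)/def2-SVP, PBE0-D3(BJ)/def2-TZVP//B3LYP-D3(BJ)/def2-SVP raises the barrier, counted from the reactant at its lowest located minimum, by 14.1 kcal/mol, both in electronic energy in the gas phase. Set against B3LYP-D3(BJ)/def2-SVP, ωB97X-D/def2-TZVP//B3LYP-D3(BJ)/def2-SVP raises the barrier, counted from the reactant at its lowest located minimum, by 16.0 kcal/mol, both in electronic energy in the gas phase.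

Where does the step lead? The path ends with a reaction energy in electronic energy between the minima at the two ends of the path at ωB97M-V/def2-TZVP//B3LYP-D3(BJ)/def2-SVP in the gas phase that comes to 13.9 kcal/mol. The calculation also has a reaction energy in electronic energy between the minima at the two ends of the path at B3LYP-D3(BJ)/def2-SVP in the gas phase that comes to 0.6 kcal/mol. The two sides come to a reaction energy in electronic energy between the separate, relaxed molecules of the two sides at ωB97M-V/def2-TZVP//B3LYP-D3(BJ)/def2-SVP in the gas phase that comes to 18.5 kcal/mol. The blind forecast of 3.0 kcal/mol for the reaction energy in electronic energy between the separate, relaxed molecules of the two sides at ωB97M-V/def2-TZVP//B3LYP-D3(BJ)/def2-SVP in the gas phase lies 15.5 kcal/mol under the calculated value.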